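`O=[C:6]=[CH:5]Br.CC(C)OC[CH:8]=[O:1]`

Let us start at the board with the drawings alone and leave the energies aside for a while. On the left we write the aldehyde `CC(C)OC[CH:8]=[O:1]`. Its carbonyl carbon is C8 and its carbonyl oxygen is O1. C8 carries one hydrogen and a methylene end, and that methylene leads through an ether oxygen to an isopropyl group. This molecule stays the same in all four members of our series.

Beside it we write the ketene. Its central carbon, C6, holds a double bond to an oxygen and a double bond to C5. C5 carries one hydrogen and the group that varies. That group is the whole difference between the members. Written out, the ketene is `O=[C:6]=[CH:5]Br` in the bromo member, `O=[C:6]=[CH:5]Cl` in the chloro member, `O=[C:6]=[CH:5]F` in the fluoro member and `C[CH:5]=[C:6]=O` in the methyl member. We can sort these by the atom bonded to C5. Three members put a halogen atom there, and the methyl member puts a carbon there. In all four the group stands directly on a reacting atom, next to C6.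

Now we draw the step itself, taking the bromo member as our example: `O=[C:6]=[CH:5]Br.CC(C)OC[CH:8]=[O:1]>>CC(C)OC[C@H:8]1[C@H:5](Br)[C:6](=O)[O:1]1`. Two bonds form, C5-C8 and C6-O1. C5-C6 drops to a single bond, and C8-O1 drops to a single bond. Every atom of both molecules ends up in the one product. The product `CC(C)OC[C@@H:8]1[O:1][C:6](=O)[C@H:5]1Br` holds, as drawn, a four-membered ring of three carbons and one oxygen. In that ring C5 keeps the varied group and sits between C6 and C8, while C8 keeps the ether chain and sits between C5 and O1. The drawing is the same for all four members, apart from the group.

That leaves us with two questions the drawings cannot answer. How high is the climb for each member? And which other quantity changes from member to member along with that climb?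

Now we need energies, and the level is ωB97M-V/def2-TZVP//B3LYP-D3(BJ)/def2-SVP in the gas phase and the energies are given in electronic energy, unless something else is named; a barrier is counted from the separated molecules. The calculation lays the four members out, in rising order of the barrier in electronic energy above the separated molecules at ωB97M-V/def2-TZVP//B3LYP-D3(BJ)/def2-SVP in the gas phase: the fluoro member, 10.9 kcal/mol; the chloro member, 15.4 kcal/mol; the bromo member, 16.7 kcal/mol; the methyl member, 21.7 kcal/mol. Across the series that comes to a range of 10.8 kcal/mol between the lowest and the highest value of the barrier in electronic energy above the separated molecules at ωB97M-V/def2-TZVP//B3LYP-D3(BJ)/def2-SVP in the gas phase in the series.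

Let us look next at the saddle point, and at how far the bonds have come there. For this we need a measure: the bond orders are of Wiberg's kind, in the IAO basis and the charges are IAO charges, at B3LYP-D3(BJ)/def2-SVP. The transition state is early in all four members. We take C5-C8 member by member. C5-C8 has made 28% of its change in bond order at the transition state of the bromo member, and C5-C8 has made 27% of its change in bond order at the transition state of the chloro member. C5-C8 has made 23% of its change in bond order at the transition state of the fluoro member, and C5-C8 has made 31% of its change in bond order at the transition state of the methyl member. Then we turn to C6-O1, and in rising order of the share of its change in bond order that C6-O1 has made at the transition state: the fluoro member, 40%, and the bromo member, 42%, and the chloro member, 42%, about the same; the methyl member, 48%.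

What is the C5-C8 distance at the saddle point in each member? In rising order of the length of C5-C8 at the transition state: the bromo member, 2.33 Å, and the chloro member, 2.36 Å, about the same; the methyl member, 2.40 Å; the fluoro member, 2.47 Å. Does this distance go along with the barrier here?

Among the four members, in three of the five pairs that differ in both, the lower barrier in electronic energy above the separated molecules at ωB97M-V/def2-TZVP//B3LYP-D3(BJ)/def2-SVP in the gas phase goes with the longer C5-C8 distance at the transition state, in the other two with the shorter: the two do not go one way together; in one further pair the barrier differs though that distance does not.

Now the charge on C5, the atom that carries the varied group. In rising order of the charge on C5 at the transition state: the bromo member, -0.40 e; the chloro member, -0.34 e; the methyl member, -0.30 e; the fluoro member, -0.05 e. Does the charge on C5 go along with the barrier here?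

Among the four members, in four of the six pairs that differ in both, the lower barrier in electronic energy above the separated molecules at ωB97M-V/def2-TZVP//B3LYP-D3(BJ)/def2-SVP in the gas phase goes with the less negative charge on C5 at the transition state, in the other two with the more negative: the two do not go one way together.

We move one atom along, to C6. In rising order of the charge on C6 at the transition state: the fluoro member, 0.41 e; the methyl member, 0.44 e, and the bromo member, 0.45 e, and the chloro member, 0.45 e, about the same.

One quantity remains on our list, the reaction energy of the step. In rising order of the reaction energy in electronic energy between the separate, relaxed molecules of the two sides at ωB97M-V/def2-TZVP//B3LYP-D3(BJ)/def2-SVP in the gas phase: the fluoro member, -47.5 kcal/mol; the chloro member, -40.8 kcal/mol, and the bromo member, -39.9 kcal/mol, about the same; the methyl member, -37.6 kcal/mol. Does the reaction energy go along with the barrier here?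

Among the four members, in every pair that differs in both, the lower barrier in electronic energy above the separated molecules at ωB97M-V/def2-TZVP//B3LYP-D3(BJ)/def2-SVP in the gas phase goes with the lower reaction energy between the separate, relaxed molecules of the two sides; in one further pair the barrier differs though the reaction energy does not.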